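`C/[C:2]([N:5]=[O:9])=[CH:4]\N`

The forecaster thought first of a ring closure in which the conjugated chain from C4 through C2 and N5 to O9 folds up on itself. For my own reference, the step is `C/[C:2]([N:5]=[O:9])=[CH:4]\N>>C[C:2]1=[N:5][O:9][CH:4]1N`. Reading the drawn structures: the reactant `C/[C:2](=[CH:4]\N)[N:5]=[O:9]` is an open chain with an amino group on C4, a methyl group on C2 and the nitroso group attached at C2. The product `C[C:2]1=[N:5][O:9][CH:4]1N` is a ring of four atoms, C2, N5, O9 and C4. C4-O9 forms. C2-C4 drops to a single bond. C2-N5 rises to a double bond. N5-O9 drops to a single bond.

Now the forecast, retold briefly. The forecaster reasoned that a small ring holding a weak nitrogen-oxygen single bond would be costly to make. It reasoned that the step should therefore be endothermic, and that the transition state should come late. From that the forecaster expected the forming carbon-oxygen contact to be fairly short already at the saddle point. On the other side of the balance stood the amino group. The forecaster argued that its lone pair would push electron density through the chain toward the nitroso oxygen, so that C4 should be electron poor and O9 electron rich. The forecaster pictured the closure as a nucleophilic oxygen attacking an electrophilic carbon, and it thought that this should bring the barrier down. The forecaster judged the methyl group to be a spectator. Weighing the cost of the ring against the help from the amino group, the forecaster guessed a middling barrier.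

On to the calculation, geometry first. As for the course of the reaction, the path runs in one stage. The calculation gives a C4-O9 distance of 2.08 Å at the transition state, against a C4-O9 distance of 1.49 Å at the product end of the path. A note on conventions before the electronic quantities: the charges are IAO charges and the bond orders are of Wiberg's kind, in the IAO basis, at B3LYP-D3(BJ)/def2-SVP. By that count, C4-O9 has covered 39% of the way to its product bond order at the transition state. For the skeleton the calculation gives a bond order of 1.12 for C2-C4, a bond order of 1.58 for C2-N5 and a bond order of 1.32 for N5-O9. The charges on the two ends that meet are what the push-pull argument was about. The calculation puts 0.02 e on C4 at the reactant end of the path and -0.34 e on O9. At the saddle point it puts 0.08 e on C4 at the transition state and -0.40 e on O9.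

Next the energies, with the convention noted once: energies are given in electronic energy at ωB97M-V/def2-TZVP//B3LYP-D3(BJ)/def2-SVP in the gas phase, unless something else is named, and a barrier is counted from the minimum at the reactant end of the path. The calculation gives a barrier of 19.5 kcal/mol in electronic energy above the minimum at the reactant end of the path at ωB97M-V/def2-TZVP//B3LYP-D3(BJ)/def2-SVP in the gas phase. For the whole step it gives a reaction energy of -3.2 kcal/mol in electronic energy between the minima at the two ends of the path at ωB97M-V/def2-TZVP//B3LYP-D3(BJ)/def2-SVP in the gas phase. At this level and between these minima, the forecaster's guess that the step would be endothermic does not hold.

Verdicts, item by item. On the height of the climb: the blind forecast of 22.0 kcal/mol for the barrier in electronic energy above the minimum at the reactant end of the path at ωB97M-V/def2-TZVP//B3LYP-D3(BJ)/def2-SVP in the gas phase came out 2.5 kcal/mol too high. On the forming bond: the blind forecast of 1.92 Å for C4-O9 at the transition state came out 0.16 Å too short. On where the saddle point lies along the path: the blind forecast that the transition state would be late does not hold: this is an early transition state.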